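`C[N+:3]([B-:7](F)(F)[CH2:2][CH:4]=[CH2:5])=[C:6](C)C>>C[N:3]([B:7](F)F)[C:6](C)(C)[CH2:5][CH:4]=[CH2:2]`

`C[C:6](C)=[N+:3](C(F)F)[B-:7](F)(F)[CH2:2][CH:4]=[CH2:5]>>C[C:6](C)([CH2:5][CH:4]=[CH2:2])[N:3](C(F)F)[B:7](F)F`

Read from left to right, both reactions drawn here are of one class: each is a transfer of the allyl group from boron to the imine carbon within the adduct of an allylborane with an imine, over a ring of six, giving an aminoborane.

In the methyl member and the difluoromethyl member alike, the reacting skeleton is the same. Boron B7 carries two fluorines and an allyl group, attached through its methylene end C2, and it is bonded to the imine nitrogen N3. As drawn, N3 bears the plus charge and B7 the minus charge. N3 is double-bonded to C6, and C6 carries two methyl groups. The allyl chain runs from C2 through C4 to C5, with C4 double-bonded to C5.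

In both reactions C5-C6 forms and C2-B7 breaks. C4-C2 rises to a double bond, while C5-C4 and N3-C6 each drop to a single bond.

The one group that differs sits on N3: a methyl group in the methyl member, a difluoromethyl group in the difluoromethyl member. N3 is an atom of the reacting ring, and neither the forming bond nor the breaking bond ends on it. It is the direct neighbour of C6, which gains a bond, and of B7, which loses one.

The products are neutral aminoboranes. N3 keeps its group and stays bonded to B7, which now holds its two fluorines and nothing of the allyl chain. C6 is a saturated carbon bearing two methyl groups and the chain through C5, with C2 as the alkene end.

The level B3LYP-D3(BJ)/def2-SVP and the gas phase apply to every barrier here; at 1.0 kcal/mol or less a gap counts as too close to call; both kinds of energy are computed on one set of geometries, optimised at B3LYP-D3(BJ)/def2-SVP, with the harmonic frequencies from there; for either member a barrier is the height above the reactant at its lowest located minimum; the zero-point-corrected energy is the electronic energy plus the zero-point energy of the harmonic vibrations. Each member's transition state is a boat; the chair paths are not compared here.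

In electronic energy the barrier is 18.4 kcal/mol for the methyl member and 13.5 kcal/mol for the difluoromethyl member; the difluoromethyl member's is the lower by 4.9 kcal/mol.

In the zero-point-corrected energy one finds a barrier of 18.9 kcal/mol for the methyl member and of 14.3 kcal/mol for the difluoromethyl member; between the two lies a gap of 4.6 kcal/mol, the difluoromethyl member being the lower.

The methyl member's barrier moves by +0.5 kcal/mol from electronic energy to the zero-point-corrected energy, the difluoromethyl member's by +0.8 kcal/mol; the gap between the two, counted as the difluoromethyl member's barrier less the methyl member's, changes from -4.9 kcal/mol to -4.6 kcal/mol, by 0.3 kcal/mol.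

Over 101 counted pairs, made of 97 reactions of this class, a single barrier moves by a median of 0.3 kcal/mol, the gap of a pair by a median of 0.1 kcal/mol, signs left aside; eight of ten gaps stay within 0.2 kcal/mol; among the 71 pairs with a called gap in electronic energy the order is the same in the zero-point-corrected energy for 69, the other way round for none and too close to call for 2; the count takes in this pair too.

For a further pair of this class, carry the gap over from electronic energy to the zero-point-corrected energy unchanged and allow 0.2 kcal/mol, which covers eight cases of ten; a barrier by itself moves by 0.3 kcal/mol in the median, at least twice as far as a gap (0.1 kcal/mol); none of these numbers says how accurate the harmonic treatment is.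

This pair's own move of the gap, 0.3 kcal/mol, lies beyond the 0.2 kcal/mol that covers eight cases of ten; the difluoromethyl member has the lower barrier in electronic energy and in the zero-point-corrected energy alike: the order holds.

How often such an estimate holds was counted on some computed cases of the class; for further cases it may hold less often.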